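`Fc1c(F)c(F)c([C:4]2=[CH:5][C:10](=[O:3])[C:7](=[O:1])[O:9]2)c(F)c1F`

A pentafluorophenyl group sits on C4 in the reaction `Fc1c(F)c(F)c([C:4]2=[CH:5][C:10](=[O:3])[C:7](=[O:1])[O:9]2)c(F)c1F>>Fc1c(F)c(F)c([C:4]([CH:5]=[C:10]=[O:3])=[O:9])c(F)c1F.[C-:7]#[O+:1]`, and C4 is also bonded to the ring oxygen O9 and double-bonded to C5, which carries a hydrogen. The step drawn here, read from left to right, is a loss of carbon monoxide from a furan-2,3-dione to an alpha-oxoketene. C4, C5, C10, C7 and O9 make up the five-membered ring of the reactant, in which C10 bears the carbonyl oxygen O3 and the adjacent C7 bears the carbonyl oxygen O1. C7 stands between O9 and C10, and its two ring bonds, O9-C7 and C7-C10, are the two bonds that break. Their loss opens the ring and releases C7, still bonded to O1, as a separate molecule with a negative formal charge on C7 and a positive formal charge on O1. C7-O1 becomes the triple bond of that molecule. In the open chain, O9-C4 rises to a double bond, which gives a ketone carbonyl on C4 beside the pentafluorophenyl group. C5-C4 drops to a single bond. C10-C5 rises to a double bond. C5 now links the carbonyl carbon C4 to C10, and C10, double-bonded to both C5 and O3, forms the ketene unit. The zero of every barrier is the reactant at its lowest located minimum; all barriers rest on electronic energies from B3LYP-D3(BJ)/def2-SVP; nothing was optimised in a solvent model: the gas-phase geometries are kept, and the energy in such a model is computed on them as they are. From the gas phase to a conductor-like polarizable continuum model of toluene this step's barrier goes from 27.0 kcal/mol to 28.7 kcal/mol; the shift with the change of medium is +1.7 kcal/mol. Across the 368 steps counted in this class, a median shift of +1.7 kcal/mol is found, and a span of +0.9 kcal/mol to +2.0 kcal/mol for eight of ten; this step belongs to those counted and lies within that span. With a further step of the class in view, add 1.7 kcal/mol to the value in the gas phase, and the result estimates that step's barrier in the conductor-like model of toluene, in most cases within 0.8 kcal/mol (so far does the span reach from its median); the margin tells how well the one medium's barrier can stand in for the other's, nothing on the continuum model's accuracy. For the step at hand, 27.0 kcal/mol plus 1.7 kcal/mol gives 28.7 kcal/mol, the very value computed in the conductor-like model of toluene, to the tenth; with nothing added the gap would be 1.7 kcal/mol.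

How often such an estimate holds was counted on some computed cases of the class; for further cases it may hold less often.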